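One bond has to be made and one broken in `C[C@@H](c1ccc(Cl)cc1)[CH:6]=[O+:1][BH-:9](C)C>>C[C@@H](c1ccc(Cl)cc1)[CH2:6][O:1][B:9](C)C`. The reactant is the Lewis adduct of an aldehyde and dimethylborane, drawn with a positive formal charge on O1 and a negative one on B9. O1 stands between B9 and C6, joined to B9 by a single bond and to C6 by a double bond. B9 carries two methyl groups and the hydrogen H9. C6 carries one hydrogen of its own and is bonded to a saturated stereogenic carbon, which bears a hydrogen, a methyl group and a benzene ring with a chlorine atom para to that carbon. H9 passes from B9 to C6 within the one molecule: B9-H9 breaks, H9-C6 forms, and C6-O1 drops to a single bond. New in the product is a methylene group at C6, which bears the former H9 beside its original hydrogen; O1 and B9 carry no formal charges there, and B9 has three neighbours, two methyl carbons and O1.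

We have computed 31 reactions of this reaction's class ourselves and counted them into a card (the numbers of one class's reactions, counted together); as drawn, each of them is a hydride shift from boron to carbon in the Lewis adduct of a borane and a carbonyl compound; these reactions all start from the adduct of an aldehyde whose formyl group stands on an aromatic ring, a propanal or 2-methylpropanal with an aromatic ring at position 2, or a ketone with an aromatic ring and a saturated carbon on its carbonyl carbon, and borane or dimethylborane, and have their barrier counted from that adduct, not from the free reactants; their size: 13 to 18 non-hydrogen atoms in all. All energies here are electronic, at ωB97M-V/def2-TZVP//B3LYP-D3(BJ)/def2-SVP in the gas phase, and a barrier is measured from the minimum at the reactant end of the path. The card's median barrier is 13.2 kcal/mol, and eight of ten of its barriers lie between 10.1 kcal/mol and 13.5 kcal/mol. Tried on its own members, each left out in turn, the median of the others misses the calculated barrier by 1.3 kcal/mol on the mean; 71% of these estimates lie within two kcal/mol. For this reaction the estimate, the median of the other members, is 13.2 kcal/mol. This reaction's own calculation finds a barrier of 10.1 kcal/mol. That lies at the lower edge of the span of the card's middle eight tenths, within 0.1 kcal/mol of that end. 3.1 kcal/mol too high: so the estimate came out, a miss larger than the card's mean error of 1.3 kcal/mol. At the saddle point, the card has H9-C6 between 1.93 Å and 2.16 Å in eight of ten reactions and estimates 2.07 Å; calculated: 1.93 Å; the card has B9-H9 between 1.24 Å and 1.26 Å in eight of ten reactions and estimates 1.24 Å; calculated: 1.26 Å.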